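`O=[C:9]1[CH2:8][C@@H:1](c2cccc(C(F)(F)F)c2)[O:2]1`

C8-C1 and O2-C9 are the two bonds to watch in the reaction as drawn: `O=[C:9]1[CH2:8][C@@H:1](c2cccc(C(F)(F)F)c2)[O:2]1>>O=[C:9]=[CH2:8].FC(F)(F)c1cccc([CH:1]=[O:2])c1`. As drawn, from left to right, this step is a [2+2] cycloreversion of a beta-lactone to a ketene and a carbonyl compound. The left side is one molecule, a four-membered lactone ring of three carbons and one oxygen, with a benzene ring as its substituent. C9 is the carbonyl carbon of the lactone: it holds the carbonyl oxygen outside the ring, and single bonds tie it to C8 and to the ring oxygen O2. C8 is a methylene carbon with two hydrogens, bonded to C9 and C1. C1 bears one hydrogen and the benzene ring, is bonded to C8 and O2, and is the one stereocentre of the molecule, drawn with a defined configuration. The benzene ring carries a trifluoromethyl group meta to C1. The right side has two separate molecules. One is ketene, with C8 as its methylene end and C9 as the carbon between C8 and the oxygen. The other is meta-(trifluoromethyl)benzaldehyde, with C1 as the aldehyde carbon and O2 as the aldehyde oxygen. C8-C1 breaks and O2-C9 breaks; these two bonds lie opposite each other in the lactone ring. C8-C9 rises to a double bond, and C1-O2 rises to a double bond. No bond joins a new pair of atoms on the product side. The aldehyde has no stereocentre at C1. One set of geometries, optimised at B3LYP-D3(BJ)/def2-SVP, serves both levels; electronic energies in the gas phase are used throughout; each reaction energy is taken between the separate, relaxed molecules of the two sides. For this step the calculation gives a reaction energy of 26.9 kcal/mol at B3LYP-D3(BJ)/def2-SVP and of 21.5 kcal/mol at B3LYP-D3(BJ)/def2-TZVP; that is a shift of -5.4 kcal/mol. Over 167 counted steps of this class, the shift has a median of -5.9 kcal/mol, eight of ten from -7.3 kcal/mol to -5.4 kcal/mol; this step is among those counted and lies at the upper end of that span. For a further step of this class, the reaction energy at B3LYP-D3(BJ)/def2-TZVP is estimated as the one at B3LYP-D3(BJ)/def2-SVP less 5.9 kcal/mol, usually to within 1.4 kcal/mol, as far as that span reaches from the median; the margin tells how well the one level can stand in for the other in this class, not how accurate either is. On this step: 26.9 kcal/mol less 5.9 kcal/mol gives 21.0 kcal/mol; the calculation at B3LYP-D3(BJ)/def2-TZVP has 21.5 kcal/mol; the difference, 0.5 kcal/mol, is inside the margin.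

How often such an estimate holds was counted on some computed cases of the class; for further cases it may hold less often.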